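Start with what is on the paper. The diene is `C[C:3](=[CH2:4])[C:2](F)=[CH2:9]`. C2 carries the fluorine and C3 carries the methyl group, and each of these inner carbons has a methylene end beside it: C9 on C2, and C4 on C3. The aldehyde is `Fc1c(F)c(F)c(C[CH:7]=[O:1])c(F)c1F`. Its carbonyl carbon C7 is double-bonded to O1 and carries one hydrogen and a methylene linked to a ring with five fluorines on it. The ends of the diene are different, and the ends of the carbonyl are different, so the two partners can line up in two ways.

Whichever way they pair up, two new bonds form and close a six-membered ring with one oxygen in it. Path 1 is the endo path that joins C4 to C7 and C9 to O1, drawn in full as `C[C:3](=[CH2:4])[C:2](F)=[CH2:9].Fc1c(F)c(F)c(C[CH:7]=[O:1])c(F)c1F>>C[C:3]1=[C:2](F)[CH2:9][O:1][C@H:7](Cc2c(F)c(F)c(F)c(F)c2F)[CH2:4]1`. Path 4 is an exo path that joins C9 to C7 and C4 to O1, and it ends at `C[C:3]1=[C:2](F)[CH2:9][C@@H:7](Cc2c(F)c(F)c(F)c(F)c2F)[O:1][CH2:4]1`. Path 2 makes the bonds of path 1 and is exo, ending at `C[C:3]1=[C:2](F)[CH2:9][O:1][C@@H:7](Cc2c(F)c(F)c(F)c(F)c2F)[CH2:4]1`. Path 3 makes the bonds of path 4 and is endo, ending at `C[C:3]1=[C:2](F)[CH2:9][C@H:7](Cc2c(F)c(F)c(F)c(F)c2F)[O:1][CH2:4]1`. The products drawn for path 1 and path 2 are mirror images, as are those for path 3 and path 4, but the hand shown is arbitrary, since each path gives both enantiomers. On all four paths C7-O1 drops to a single bond, C3-C4 and C2-C9 drop to single bonds, and C2-C3 rises to a double bond.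

The forecaster reasoned that lone-pair donation from the fluorine would make C9 the more nucleophilic end. The forecaster judged that the methyl group would do less for C4. The forecaster expected that the electrophilic carbon C7 would seek C9 and that O1 would take C4. Path 3 and path 4 should therefore lie below path 1 and path 2. The forecaster expected that the endo path of each pair would lie slightly below its exo partner. Attractive contact between the fluorinated ring and the diene should tip that balance.

What follows is electronic energy at ωB97M-V/def2-TZVP on geometries from B3LYP-D3(BJ)/def2-SVP in the gas phase, with each barrier counted from the separated molecules, wherever nothing else is named. The blind forecast that the barriers would rise in the order path 3, path 4, path 1 and path 2 holds as far as the calculation tells them apart: in rising order of the barrier in electronic energy above the separated molecules at ωB97M-V/def2-TZVP//B3LYP-D3(BJ)/def2-SVP in the gas phase: path 3, 23.8 kcal/mol, and path 4, 24.6 kcal/mol, about the same; path 1, 27.1 kcal/mol; path 2, 28.7 kcal/mol.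

Take the pair that makes C9-C7. For these two, the barrier in electronic energy above the separated molecules at ωB97M-V/def2-TZVP//B3LYP-D3(BJ)/def2-SVP in the gas phase of path 4 and that of path 3 lie 0.8 kcal/mol apart, which counts as about the same. Path 3 and path 4 lie too close to name a winner. Now the pair that makes C4-C7. Here the barrier in electronic energy above the separated molecules at ωB97M-V/def2-TZVP//B3LYP-D3(BJ)/def2-SVP in the gas phase of path 1 lies 3.3 kcal/mol above that of path 3. Likewise, the barrier in electronic energy above the separated molecules at ωB97M-V/def2-TZVP//B3LYP-D3(BJ)/def2-SVP in the gas phase of path 2 lies 4.9 kcal/mol above that of path 3. The series covers a range of 4.9 kcal/mol between the lowest and the highest value of the barrier in electronic energy above the separated molecules at ωB97M-V/def2-TZVP//B3LYP-D3(BJ)/def2-SVP in the gas phase in the series.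

Now the transition states themselves. The charges are IAO charges and the bond orders are of Wiberg's kind, in the IAO basis, at B3LYP-D3(BJ)/def2-SVP. The transition state is central in all four paths.

How far have the new bonds come on each path? The two forming bonds have made 42% of their change in bond order on average at the transition state of path 1, with a synchronicity of 0.79 at the transition state of path 1. At the transition state of path 1, C4-C7 is further along than C9-O1. Turning to the next path, the two forming bonds have made 42% of their change in bond order on average at the transition state of path 4, with a synchronicity of 0.79 at the transition state of path 4. C9-C7 is further along than C4-O1 at the transition state of path 4. For the exo path that makes C4-C7, the two forming bonds have made 42% of their change in bond order on average at the transition state of path 2, with a synchronicity of 0.85 at the transition state of path 2. The endo path that makes C9-C7 comes next: the two forming bonds have made 41% of their change in bond order on average at the transition state of path 3, with a synchronicity of 0.80 at the transition state of path 3. At the transition state of path 3, C9-C7 is further along than C4-O1.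

A chemist also wants to see where the charge sits on the two diene ends, so here they are in the order the paths were brought. The calculation has a charge of -0.29 e on C4 at the transition state of path 1 beside a charge of -0.18 e on C9. Next stand a charge of -0.33 e on C9 at the transition state of path 4 and a charge of -0.13 e on C4. Then come a charge of -0.30 e on C4 at the transition state of path 2 and a charge of -0.17 e on C9. The set closes with a charge of -0.33 e on C9 at the transition state of path 3 and a charge of -0.14 e on C4.

Now the products, each counted against the two starting molecules. The computed figures begin with a reaction energy of -28.3 kcal/mol in electronic energy between the separate, relaxed molecules of the two sides at ωB97M-V/def2-TZVP//B3LYP-D3(BJ)/def2-SVP in the gas phase on path 1. Next comes a reaction energy of -29.1 kcal/mol in electronic energy between the separate, relaxed molecules of the two sides at ωB97M-V/def2-TZVP//B3LYP-D3(BJ)/def2-SVP in the gas phase on path 4. Then there is a reaction energy of -28.3 kcal/mol in electronic energy between the separate, relaxed molecules of the two sides at ωB97M-V/def2-TZVP//B3LYP-D3(BJ)/def2-SVP in the gas phase on path 2. The fourth is a reaction energy of -29.6 kcal/mol in electronic energy between the separate, relaxed molecules of the two sides at ωB97M-V/def2-TZVP//B3LYP-D3(BJ)/def2-SVP in the gas phase on path 3. The gap between the mirror-image products of path 3 and path 4 can only come from the conformers computed.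

The method that built the geometries has its own barriers, and they are worth reading beside the ones above. It comes to a barrier of 21.0 kcal/mol in electronic energy above the separated molecules at B3LYP-D3(BJ)/def2-SVP in the gas phase on path 1. Next comes a barrier of 18.0 kcal/mol in electronic energy above the separated molecules at B3LYP-D3(BJ)/def2-SVP in the gas phase on path 4. Then there is a barrier of 22.4 kcal/mol in electronic energy above the separated molecules at B3LYP-D3(BJ)/def2-SVP in the gas phase on path 2. The fourth is a barrier of 17.1 kcal/mol in electronic energy above the separated molecules at B3LYP-D3(BJ)/def2-SVP in the gas phase on path 3.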